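At the reactant end of the path, before any bond has started to change, two separate molecules stand on the left of the reaction: `C[CH:7]=[C:8]=O.C1COC([CH:6]=[O:4])O1>>C[C@H:7]1[C:8](=O)[O:4][C@@H:6]1C1OCCO1`. As drawn, from left to right, this step is a [2+2] cycloaddition of a ketene with a carbonyl compound to a beta-lactone.

The ketene is `C[CH:7]=[C:8]=O`. C7 and C8 are joined by a double bond, and C8 carries another double bond to an oxygen atom that has no label. C7 bears a methyl group and one hydrogen, while C8 bears no hydrogen at all. The carbonyl compound is `C1COC([CH:6]=[O:4])O1`, an aldehyde. C6 and O4 are joined by a double bond. C6 bears one hydrogen and a saturated carbon, the acetal carbon of a dioxolane ring. That dioxolane ring has five members: two oxygen atoms, the acetal carbon and two methylene carbons. Nothing in this ring changes in the step as drawn.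

The reacting atoms are therefore four: C7 and C8 of the ketene, C6 and O4 of the aldehyde. Two bonds form between the partners. C7-C6 is a new bond between two carbons, and it joins the methyl-bearing carbon of the ketene to the aldehyde carbon. C8-O4 is a new bond between carbon and oxygen, and it joins the central carbon of the ketene to the aldehyde oxygen. No bond breaks. C7-C8 drops to a single bond. C6-O4 drops to a single bond. The unlabelled oxygen stays doubly bonded to C8 and ends as the carbonyl oxygen of the lactone.

The right side of the reaction is `C[C@H:7]1[C:8](=O)[O:4][C@@H:6]1C1OCCO1`. This drawn product holds a four-membered ring of three carbons and one oxygen. Read round the ring, the atoms run C7, C8, O4, C6 and back to C7. C7 bears the methyl group and one hydrogen. C6 bears the dioxolane ring and one hydrogen, with the acetal carbon and its two oxygen atoms directly attached to C6 through that carbon. The two ring carbons C7 and C6 are neighbours, and each is drawn as a stereocentre with its configuration specified.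

A bond's progress is the share made of its change in Wiberg bond order from end to end of the path; the energies, electronic, in the gas phase, at B3LYP-D3(BJ)/def2-SVP, count from the complex of the two partners. 21.1 kcal/mol up to the saddle point, -33.9 kcal/mol from end to end of the path. At the saddle point C7-C6 measures 2.17 Å (bond order 0.36) and C8-O4 measures 1.94 Å (bond order 0.33). At the saddle point the two forming bonds have come 33% of their way on the mean; its class, 342 steps computed alike, has a median of 34%, with eight of ten from 29% to 41%: this step lies inside that span. Of these steps the half with a reaction energy of -30.7 kcal/mol or under has its saddle points at a median of 32%, the other half at 36%: 4 points apart, the more downhill half the less far along, but step by step the tie is weak (a correlation of +0.33 between reaction energy and progress; under +0.50): in this class the two halves do not part clearly; this step is of the more downhill half. Beside two other classes computed alike, from the most downhill on, each with its median reaction energy and the median of how far the bonds have come at its saddle points: a Diels-Alder reaction, 3,848 steps: -34.9 kcal/mol, 35%; this step's class, 342 steps: -30.7 kcal/mol, 34%; a [1,5]-sigmatropic hydrogen shift, 508 steps: -3.4 kcal/mol, 49%. Eight of ten or more of the steps of this step's class keep within 7 points of its median; allow for as much on a next step of the class.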